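`C#[C:5][C:2](N)=O.C[CH:9]=[CH2:1]`

The bonds to be made and broken, C9-C2, C1-C5 and C2-C5, all stand in one drawn reaction: `C#[C:5][C:2](N)=O.C[CH:9]=[CH2:1]>>C#[C:5][CH2:1][CH:9](C)[C:2](N)=O`. The steps of its class are taken from two public data sets and computed anew: those in which the same pattern of bonds between the same elements forms, breaks and changes in order.

The left-hand molecule is propiolamide, a chain of three carbons that ends in a primary amide. C2 is the amide carbon: it bears the carbonyl oxygen and the amide nitrogen, and its remaining bond goes to C5. C5 is the inner carbon of the alkyne, triply bonded to an unlabelled terminal carbon that carries the alkyne hydrogen. The partner is propene, whose double bond joins C9 and C1. C9 is the inner alkene carbon and bears a methyl group and one hydrogen. C1 is the methylene end and bears two hydrogens.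

In this one step, C2-C5 breaks, C9-C2 forms and C1-C5 forms. C9-C1 drops to a single bond. The carbon-carbon triple bond and the amide group are drawn alike on both sides of the reaction, and no hydrogen changes its atom. At the saddle point the reacting atoms C9, C2, C5 and C1 form a ring of four atoms. The product is an open chain in which C9 bears the amide carbon, the methyl group, one hydrogen and C1, while C1 bears the alkyne carbon C5 and two hydrogens.

The geometries come from B3LYP-D3(BJ)/def2-SVP; the barriers, electronic energies in the gas phase, count from the separated molecules. Between M06-2X/def2-TZVP and ωB97M-V/def2-TZVP this step's barrier moves by +0.1 kcal/mol: from 76.1 kcal/mol to 76.2 kcal/mol. Of its class 189 steps are computed alike: for them that move has a median of +0.1 kcal/mol, and eight of ten lie between -1.0 kcal/mol and +1.5 kcal/mol: this step lies inside that span. Between M06-2X/def2-TZVP and ωB97M-V/def2-TZVP the class's median move is small, +0.1 kcal/mol: on a next step of this class computed alike it is the allowance that counts: 1.4 kcal/mol around the barrier at M06-2X/def2-TZVP with the median added, as in eight of ten or more of these steps. On this step itself 76.1 kcal/mol with the median added gives 76.2 kcal/mol, 0.0 kcal/mol from the 76.2 kcal/mol at ωB97M-V/def2-TZVP: within that allowance; with nothing added the two barriers lie 0.1 kcal/mol apart; this step is one of the 189 steps counted.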